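`CC(=O)O/[CH:6]=[CH:2]/[CH:5]=[CH2:1].C/[CH:7]=[CH:9]/C#N`

Study notes, the oxygen-substituted pair. Each chain runs C6, C2, C5, C1, with double bonds C6-C2 and C5-C1 as drawn. C1 is a bare methylene end and C6 carries the oxygen group. The acetoxy member starts from `[CH2:1]=[CH:5]/[CH:2]=[CH:6]/OC(C)=O` and the methoxy member from `[CH2:1]=[CH:5]/[CH:2]=[CH:6]/OC`. The partner in both is `C/[CH:7]=[CH:9]/C#N`, with a methyl group on C7 and a cyano group on C9. C1-C7 and C6-C9 form, so the oxygen-bearing carbon ends up joined to the cyano-bearing carbon. C5-C2 rises to a double bond, and C1-C5, C2-C6 and C7-C9 each drop to a single bond. The reacting atoms form a ring of six atoms at the transition state, exo in both members. The one change is the group on C6, directly on an atom of a forming bond.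

From the structures one would expect the oxygen on C6 to push electron density into the diene. The forecaster reasoned that the methoxy group was a far better donor than the acetoxy group. It reasoned that the ester shared its oxygen lone pair with the carbonyl, and it argued that the carbonyl also withdrew inductively. A methoxy group should raise the occupied orbital of the diene and narrow the gap to the empty orbital of the dienophile. The acetoxy diene should gain some of this but notably less. The forecaster concluded that the methoxy member would have the lower barrier, and it judged how wide the gap would be.

The level is ωB97M-V/def2-TZVP//B3LYP-D3(BJ)/def2-SVP in the gas phase and the energies are given in electronic energy, unless something else is named; a barrier is counted from the separated molecules. The blind forecast that the methoxy member would have the lower barrier holds: the barrier in electronic energy above the separated molecules at ωB97M-V/def2-TZVP//B3LYP-D3(BJ)/def2-SVP in the gas phase for the methoxy member, 18.7 kcal/mol, is lower than that for the acetoxy member, 21.2 kcal/mol. On the size of the gap, the blind forecast of 3.0 kcal/mol for the gap by which the methoxy member would lie below the other, both barriers taken in electronic energy above the separated molecules at ωB97M-V/def2-TZVP//B3LYP-D3(BJ)/def2-SVP in the gas phase, came out 0.5 kcal/mol too large, which counts as a hit. Member against member, the barrier in electronic energy above the separated molecules at ωB97M-V/def2-TZVP//B3LYP-D3(BJ)/def2-SVP in the gas phase of the acetoxy member lies 2.5 kcal/mol above that of the methoxy member.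

Now the two transition states. Charges are IAO charges and bond orders are Wiberg bond orders in the IAO basis, at B3LYP-D3(BJ)/def2-SVP. The transition state is early in both members. The group sits on C6. The bonds to ask about are C6-C9, then C1-C7. Taking those two in the methoxy structure, at the transition state of the methoxy member, C1-C7 is further along than C6-C9. How evenly do the bonds change in each member? The synchronicity at the transition state of the acetoxy member, 0.78, is larger than that at the transition state of the methoxy member, 0.62. The two members are about the same in the mean share of their change in bond order that the two forming bonds have made, the charge on C1 and the charge on C7, all at the transition state.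

At the product end, the reaction energy in electronic energy between the separate, relaxed molecules of the two sides at ωB97M-V/def2-TZVP//B3LYP-D3(BJ)/def2-SVP in the gas phase for the methoxy member, -40.5 kcal/mol, is higher than that for the acetoxy member, -45.3 kcal/mol. For comparison, the barrier in electronic energy above the separated molecules at B3LYP-D3(BJ)/def2-SVP in the gas phase for the acetoxy member, 14.9 kcal/mol, is higher than that for the methoxy member, 12.0 kcal/mol.

Back to the atoms of the forming bond at the varied group. At C6 itself, the charge on C6 at the transition state of the acetoxy member, 0.08 e, is more negative than that at the transition state of the methoxy member, 0.11 e. Across from it sits C9, and the charge on C9 at the transition state of the methoxy member, -0.26 e, is more negative than that at the transition state of the acetoxy member, -0.22 e. Does the barrier in this pair go along with the charge on C9?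

In this pair the lower barrier in electronic energy above the separated molecules at ωB97M-V/def2-TZVP//B3LYP-D3(BJ)/def2-SVP in the gas phase goes with the more negative charge on C9 at the transition state.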